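What sits on the reacting atoms? The reactant `O=[C:9](O)[C@@H:3](O)[CH2:7]O` is a chain of three carbons. C9 is the carbon of the carboxyl group. C3, bonded to C9, bears a hydroxyl group. C7, bonded to C3, bears another hydroxyl group and the hydrogen H7.

Which bonds have to change? The products are `O/[CH:7]=[CH:3]\O` and `O=[CH:9]O`. C3-C9 breaks, so the carboxyl carbon is cut from the chain. C7-H7 breaks and C9-H7 forms, which places the hydrogen on the carboxyl carbon. C3-C7 rises to a double bond with a hydroxyl group at each carbon. The four reacting atoms C7, C3, C9 and H7 form a ring of four atoms at the transition state.

What would one expect from the drawing alone? The forecaster reasoned that a four-atom ring gives the hydrogen a cramped place close to the axis of the breaking carbon-carbon bond, and it reasoned that the barrier should therefore be very high. The forecaster thought that the two hydroxyl groups would stabilise the growing double bond somewhat, but expected that this would not rescue the step. The forecaster argued that strong single bonds would be traded for a weaker pi bond, so it expected a product-like saddle point. On that ground it expected C3-C9 to be well stretched there and the new bond to hydrogen to be still unfinished. It also expected the carbon-carbon cleavage to be the further advanced of the two by bond order.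

How long are the three bonds at the saddle point? The calculation gives lengths of 1.21 Å for C9-H7 and 1.88 Å for C7-H7 and 1.58 Å for C3-C9 at the transition state. For the new bond to hydrogen, the forecast of 1.42 Å for C9-H7 came out 0.21 Å too long. For the carbon-carbon bond, the forecast of 2.12 Å for C3-C9 came out 0.54 Å too long.

How far has each bond come? A word on the yardstick is needed: the charges are IAO charges and the bond orders are of Wiberg's kind, in the IAO basis, at B3LYP-D3(BJ)/def2-SVP on the data set's geometries. By that yardstick C9-H7 stands at 77% of its change in bond order at the transition state, and C3-C9 stands at 11% of its change in bond order. For the bond that gives up the hydrogen, C7-H7 stands at 83% of its change in bond order. The calculation also finds that the bond order of C3-C9 at the transition state, 0.83, is larger than that of C7-H7, 0.16. On which bond is further along: the blind forecast that C3-C9 would be further along than C9-H7 at the transition state does not hold: C9-H7 is further along than C3-C9 at the transition state.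

Where does the saddle point stand between the two sides? On average, the three forming and breaking bonds have made 57% of their change in bond order on average at the transition state, and this is a central transition state. The unevenness among the bonds is expressed by a synchronicity of 0.59 at the transition state.

What kind of hydrogen sits between the two carbons? The calculation gives H7 with a charge of 0.02 e at the transition state, flanked by C7 with a charge of 0.23 e and C9 with a charge of 0.35 e.

How high is the barrier? The convention comes before the number: what follows is electronic energy at B3LYP-D3/TZVP in the gas phase wherever nothing else is named, with each barrier counted from the reactant as the data set optimised it on its own. The energies are the RGD1 data set's own, at B3LYP-D3/TZVP; the set assigned the saddle point to this reaction with a trained classifier and reports no path followed from it at a DFT level; bond orders and charges are ours, at B3LYP-D3(BJ)/def2-SVP on the data set's geometries. For this four-atom ring the calculation gives a 77.6 kcal/mol barrier in electronic energy at B3LYP-D3/TZVP in the gas phase (above the reactant as the data set optimised it on its own). Held against that number, the blind forecast of 76.0 kcal/mol for the barrier in electronic energy at B3LYP-D3/TZVP in the gas phase (above the reactant as the data set optimised it on its own) came out 1.6 kcal/mol too low, which counts as a hit.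

How do the two sides compare? The calculation gives a reaction energy of 32.2 kcal/mol in electronic energy at B3LYP-D3/TZVP in the gas phase (between the molecules of the two sides, each as the data set optimised it on its own). For the way back, in which the two products join again to the acid, it gives a 45.5 kcal/mol reverse barrier in electronic energy at B3LYP-D3/TZVP in the gas phase (above the separate products, each as the data set optimised it on its own).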